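In `C/[N+:6]([CH2-:4])=[CH:1]/c1ccc([N+](=O)[O-])cc1.C[C:2]#[CH:5]>>C[N:6]1[CH2:4][C:2](C)=[CH:5][C@H:1]1c1ccc([N+](=O)[O-])cc1` two bonds have to form, C1-C5 and C4-C2, and each of them joins the two reactants. C4 is the methylene end of the unit C4, N6, C1 in `[CH2-:4]/[N+:6](C)=[CH:1]\c1ccc([N+](=O)[O-])cc1`, and C1 is the carbon at its other end, carrying the nitrophenyl ring. C2 and C5 are the two carbons of the triple bond in `[CH:5]#[C:2]C`. In the drawing no bond breaks outright: C5-C2 is drawn triple in the reactant and double in the product, and C1-N6 goes from double to single. The drawn product `CC1=C[C@@H](c2ccc([N+](=O)[O-])cc2)N(C)C1` is a five-membered ring holding one nitrogen and one carbon-carbon double bond.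

The second member of the pair has `[CH:5]#[C:2]Br` as its partner in place of `[CH:5]#[C:2]C`, and the other reactant is common to both. The one change is the group on C2: methyl in the methyl member, bromo in the bromo member. The varied group sits directly on an atom that gains a bond, while C5, at the other end of the triple bond, carries hydrogen in both members. What does this exchange do to the barrier? Does the new bond at C2 respond at the transition state, and what happens at C1-C5, whose carbon C5 is the neighbour of C2?

The level is ωB97M-V/def2-TZVP//B3LYP-D3(BJ)/def2-SVP in the gas phase, the energies are given in electronic energy and a barrier is counted from the separated molecules, unless something else is named. In the calculation, from the methyl member to the bromo member the barrier in electronic energy above the separated molecules at ωB97M-V/def2-TZVP//B3LYP-D3(BJ)/def2-SVP in the gas phase goes down by 2.9 kcal/mol, from 4.4 kcal/mol to 1.5 kcal/mol.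

The transition states can now be read bond by bond, starting at the atom that carries the group. At the bond to C2, C4-C2 at the transition state of the methyl member, 2.35 Å, is shorter than that bond at the transition state of the bromo member, 2.40 Å. The other new bond ends on C5: C1-C5 at the transition state of the methyl member, 2.46 Å, is shorter than that bond at the transition state of the bromo member, 2.60 Å. Within each member the two new bonds can be set side by side: C1-C5 at the transition state of the methyl member, 2.46 Å, is longer than C4-C2, 2.35 Å, and C4-C2 at the transition state of the bromo member, 2.40 Å, is shorter than C1-C5, 2.60 Å. How far has each bond come in terms of its bond order? The bond orders are of Wiberg's kind, in the IAO basis, at B3LYP-D3(BJ)/def2-SVP. C4-C2 and C1-C5 are about equally far along at the transition state of the methyl member, and the two members are about the same in the share of its change in bond order that C1-C5 has made and the share of its change in bond order that C4-C2 has made, all at the transition state. As for the place of the saddle point on the path, the transition state is early in both members.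

The step ends in the ring products, `CC1=C[C@@H](c2ccc([N+](=O)[O-])cc2)N(C)C1` and `CN1CC(Br)=C[C@@H]1c1ccc([N+](=O)[O-])cc1`: the reaction energy in electronic energy between the separate, relaxed molecules of the two sides at ωB97M-V/def2-TZVP//B3LYP-D3(BJ)/def2-SVP in the gas phase for the bromo member, -90.2 kcal/mol, is lower than that for the methyl member, -82.5 kcal/mol. The same pair has a second set of barriers: the barrier in electronic energy above the separated molecules at B3LYP-D3(BJ)/def2-SVP in the gas phase for the bromo member, -0.4 kcal/mol, is lower than that for the methyl member, 2.9 kcal/mol.

Does the C1-C5 distance at the transition state go along with the barrier in this pair?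

In this pair the lower barrier in electronic energy above the separated molecules at ωB97M-V/def2-TZVP//B3LYP-D3(BJ)/def2-SVP in the gas phase goes with the longer C1-C5 distance at the transition state.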